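The question: which bonds change, and between which atoms, in `COC(OC)[CH2:4][C:1][N:7](C)C>>COC(OC)/[CH:4]=[CH:1]/[N:7](C)C`, and how high is the barrier of this step? C1 stands between N7 and C4 and is drawn with these two neighbours alone. N7 is the nitrogen of a dimethylamino group: besides C1 it carries two methyl groups. C4 is a methylene carbon, bearing H4, a second hydrogen and the dimethoxymethyl group, whose central carbon holds two methoxy groups and one hydrogen of its own. That central carbon is the neighbour of C4, and it lies one atom further along the chain from C1. Both species are drawn neutral, and neither contains a ring. The dimethoxymethyl group and the dimethylamino group appear unchanged on both sides of the arrow. As drawn, from left to right, this step is a 1,2-shift of hydrogen in a singlet carbene.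

The hydrogen that changes its place is H4, and its two positions lie on atoms that are already bonded to each other. H4-C4 breaks and H4-C1 forms. In the same step C4-C1 rises to a double bond. The second hydrogen on C4 stays where it is. New in the product are that double bond and the bond from C1 to H4: C1 now bears N7, the former H4 and C4, while C4 bears its remaining hydrogen, the dimethoxymethyl group and C1. As drawn, the dimethylamino group and the dimethoxymethyl group stand trans across the new double bond.

Barriers from the reactant at its lowest located minimum, in electronic energy, in the gas phase, on geometries optimised at B3LYP-D3(BJ)/def2-SVP. Between B3LYP-D3(BJ)/def2-SVP and B3LYP-D3(BJ)/def2-TZVP this step's barrier moves by +1.5 kcal/mol: from 30.4 kcal/mol to 31.9 kcal/mol. The 117 steps of its class computed alike show +1.0 kcal/mol in the median for that change, eight of ten between +0.3 kcal/mol and +1.8 kcal/mol: this step lies inside that span. A next step of this class computed alike: its barrier at B3LYP-D3(BJ)/def2-SVP plus the class's median, give or take 0.8 kcal/mol, is what to expect at B3LYP-D3(BJ)/def2-TZVP: it held in eight of ten or more of these steps. For this step too the sum came within the allowance: 31.4 kcal/mol, 0.5 kcal/mol from its barrier at B3LYP-D3(BJ)/def2-TZVP; without the median added the miss is 1.5 kcal/mol; this step is itself among the 117 steps counted.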